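In `C[C@@H:7]1[CH:3]=[C:5](C(=O)C(F)(F)F)[CH2:4][S:8]1(=O)=O>>C/[CH:7]=[CH:3]\[C:5](C(=O)C(F)(F)F)=[CH2:4].O=[S:8]=O`, C7-S8 and C4-S8 have to break, while C7-C3 and C5-C4 each rise to a double bond and C3-C5 drops to a single bond. The step drawn here, read from left to right, is a cheletropic loss of sulfur dioxide from a 3-sulfolene to a diene. The reactant `C[C@@H:7]1[CH:3]=[C:5](C(=O)C(F)(F)F)[CH2:4][S:8]1(=O)=O` is a five-membered ring of S8, C7, C3, C5 and C4, with one carbon-carbon double bond, C3-C5, drawn in it. S8 is the sulfonyl sulfur: it bears two oxygens, each doubly bonded, and its only other neighbours are C7 and C4. C7 is a ring carbon that carries a methyl group and one hydrogen, and it is the one stereocentre of the molecule, drawn with a defined configuration. C4 is a methylene carbon with two hydrogens. C3 carries one hydrogen. C5 has no hydrogen; it carries the trifluoroacetyl group, a ketone carbonyl whose other side is a trifluoromethyl group. Neither the carbonyl nor the fluorines of that group appear among the bonds that change. C7 and C4, the two carbons bonded to S8, are not neighbours in the ring: C3 and C5 lie between them on one side, S8 on the other. S8 departs with its two oxygens as `O=S=O`. The other product `[CH2:4]=[C:5](/[CH:3]=[CH:7]\C)C(=O)C(F)(F)F` is an open-chain diene with new double bonds at C7-C3 and C5-C4: C7 bears the methyl group and one hydrogen, C4 is a methylene end, C5 keeps the trifluoroacetyl group, and C7-C3 is drawn cis, with the methyl group and C5 on the same side. Counted from the reactant at its lowest located minimum: electronic energies, gas phase, geometries from B3LYP-D3(BJ)/def2-SVP throughout. Between B3LYP-D3(BJ)/def2-SVP and ωB97M-V/def2-TZVP this step's barrier moves by +14.9 kcal/mol: from 23.9 kcal/mol to 38.8 kcal/mol. In its class, 477 steps computed alike, the same change comes to +14.2 kcal/mol in the median and to between +13.2 kcal/mol and +15.4 kcal/mol in eight of ten: this step lies inside that span. In eight of ten or more of these steps the class's median, added to the barrier at B3LYP-D3(BJ)/def2-SVP, gave the barrier at ωB97M-V/def2-TZVP to within 1.2 kcal/mol: on a next step of the class computed alike allow for that much. Tried on this step: 38.1 kcal/mol expected, 38.8 kcal/mol found at ωB97M-V/def2-TZVP: off by 0.7 kcal/mol, inside the allowance.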